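Student: What does the barrier of this step come to in two kinds of calculation, and what do I allow for on a next step of the same class?

Tutor: Begin with what sits at the reacting atoms in `C[C:5](=O)[N:1](O)[CH2:9][NH2:4]>>O[N:1]=[CH2:9].C[C:5](=O)[NH2:4]`: N1 carries a hydroxyl group, the acetyl carbon C5 and the methylene carbon C9, and C9 carries the amino nitrogen N4. In this step a carbon-nitrogen bond forms, two carbon-nitrogen bonds break and a carbon-nitrogen single bond becomes a double bond; the steps of its class, steps that start from one molecule, taken from a public data set and computed anew, all share this pattern of bonds between the same elements. In the steps of one class the same bonds change and the same ones share an atom; the members have at most 10 non-hydrogen atoms.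

The reactant is a single open-chain amide whose nitrogen N1 bears both the hydroxyl group and an aminomethyl group. Beyond N1, the carbon C5 bears a methyl group and a carbonyl oxygen, C9 bears two hydrogens, and N4 bears two hydrogens. The bond C5-N4 forms, joining the amino nitrogen to the acetyl carbon. N1-C5 breaks, parting the acetyl group from N1, and C9-N4 breaks, parting the amino nitrogen from the methylene carbon. C9-N1 rises to a double bond. At the saddle point N1, C9, N4 and C5 form a ring of four atoms. One molecule gives two: formaldehyde oxime, with its new double bond between N1 and a methylene end at C9, and acetamide, in which C5 now bears N4 as its amide nitrogen.

Gas phase, electronic energies, barriers from the minimum at the reactant end of the path; the geometries come from B3LYP-D3(BJ)/def2-SVP. 58.2 kcal/mol at M06-2X/def2-TZVP, 57.0 kcal/mol at ωB97M-V/def2-TZVP: this step's barrier moves by -1.2 kcal/mol between the two. Eight of ten of the 162 steps of its class computed alike show a move between -1.9 kcal/mol and -0.5 kcal/mol, with a median of -1.2 kcal/mol: this step lies inside that span. For a next step of this class computed alike: add the class's median to the barrier at M06-2X/def2-TZVP and allow for 0.7 kcal/mol: in eight of ten or more of these steps the sum lay that near the barrier at ωB97M-V/def2-TZVP. Left as it stands, this step's 58.2 kcal/mol at M06-2X/def2-TZVP lies 1.2 kcal/mol from its barrier at ωB97M-V/def2-TZVP; the class's median added gives a sum of 57.0 kcal/mol, 0.0 kcal/mol away: within the allowance. This step is one of the 162 steps counted.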